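Look at the two structures alone, with nothing else to hand. The forecaster thought at once of an amino group changing places while a small ring closes. Here is the reactant, `C[C:2](N[C:1](=O)[NH2:5])=[C:7](C)C`, and here is the product, `C[C:2]1([C:7](C)(C)[NH2:5])N[C:1]1=O`. What must happen? C1-C2 forms and closes a ring of three atoms in the product. C7-N5 forms as well. C1-N5 breaks. The double bond C2-C7 drops to a single bond.

How did the reasoning go on from there? The forecaster reasoned that the polarity of the alkene would run against an attack of C1 on C2. It reasoned that the amino group should be reluctant to leave the carbonyl carbon, since conjugation with the carbonyl was thought to stabilise it there. The forecaster judged the small ring of the product to be costly, and it expected the methyl groups on the two new quaternary carbons to add to that cost. The forecaster concluded that the step should cost much energy and that this should push the transition state toward the product side, a late one. From several bonds changing at once with poor orbital alignment, the forecaster expected a very high barrier. A late transition state should have forming bonds that are already fairly short, the forecaster argued. It thought that the nitrogen would have to swing across from C1 and would arrive last, so that its new bond to C7 should be the longer of the two forming bonds.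

Now you turn to the calculation, and you begin with geometry. The reacting atoms C1, C2, C7 and N5 form a ring of four atoms at the saddle point, which has a single imaginary frequency of 599i cm-1. Where does the ring-closing bond stand? The optimised structure has C1-C2 at 1.62 Å at the transition state. The forecast of 1.95 Å for C1-C2 is 0.33 Å longer than the calculated value. And the bond that takes up the nitrogen? You find C7-N5 at 1.95 Å. On this distance, the forecast of 2.05 Å for C7-N5 is 0.10 Å longer than the calculated value and counts as a hit. The breaking bond completes the set: it starts with C1-N5 at 1.37 Å at the reactant end of the path and reaches C1-N5 at 1.53 Å at the transition state.

How high is the saddle point? You need a convention before any energy is named: energies are given in electronic energy at ωB97M-V/def2-TZVP//B3LYP-D3(BJ)/def2-SVP in the gas phase, unless something else is named, and a barrier is counted from the minimum at the reactant end of the path. The climb comes out as an 82.3 kcal/mol barrier in electronic energy above the minimum at the reactant end of the path at ωB97M-V/def2-TZVP//B3LYP-D3(BJ)/def2-SVP in the gas phase. The blind forecast of 55.0 kcal/mol for the barrier in electronic energy above the minimum at the reactant end of the path at ωB97M-V/def2-TZVP//B3LYP-D3(BJ)/def2-SVP in the gas phase lies 27.3 kcal/mol under the calculated value.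

One question is left: where on the way from reactant to product does the saddle point lie? Lengths alone do not tell you that, and bond orders serve here. A word on them: bond orders are Wiberg bond orders in the IAO basis and charges are IAO charges, at B3LYP-D3(BJ)/def2-SVP. Take the three bonds one at a time. For the ring closure, C1-C2 has made 69% of its change in bond order at the transition state. For the bond to the nitrogen, C7-N5 has made 48% of its change in bond order. For the bond that is given up, C1-N5 has made 29% of its change in bond order. Over the set, on average the three forming and breaking bonds stand at 49% of their change in bond order. As to the position, the blind forecast that the transition state would be late does not hold: the transition state is central.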